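I begin with what the forecaster had: the structures, the bonds that change, the level and the medium. It had no number of the calculation. So I start where it started, from the drawing.

Here is the step: `FC(F)(F)[C:6]([CH:5]=[C:2]=[O:1])=[O:9].C1C[C:7](=[O:4])C1>>FC(F)(F)[C:6]1=[CH:5][C:2](=[O:1])[O:4][C:7]2(CCC2)[O:9]1`. As drawn, from left to right, this step is a [4+2] cycloaddition of an alpha-oxoketene with a carbonyl compound to a 1,3-dioxin-4-one. Partner A is `[O:1]=[C:2]=[CH:5][C:6](=[O:9])C(F)(F)F`, which bears O1, C2, C5, C6 and O9, and partner B is `[O:4]=[C:7]1CCC1`, which bears O4 and C7.

I read the drawing before anything else. Two bonds form, O9-C7 and C2-O4. C6-C5 rises to a double bond. O9-C6, C5-C2 and C7-O4 each drops to a single bond. A six-membered ring closes, and it shares one carbon with the four-membered ring of partner B.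

Now the forecaster's line of thought. The forecaster reasoned that C2 should be strongly electrophilic. It reasoned that the trifluoromethyl group on C6 should make C2 even more inviting to a lone pair on O4. The forecaster expected C2-O4 to be the most advanced contact at the saddle point. It thought that O9 would be only a weak nucleophile. It expected C7 to become electrophilic enough only once O4 had begun to donate. The forecaster concluded that O9-C7 should remain a long contact. For the barrier, the forecaster assumed that the electronic part should stay low. It expected the loss of translational and rotational freedom to add a penalty when two molecules combine. The forecaster concluded that a bond well along and one barely begun should average to a transition state in the middle of the path.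

Now I turn to the calculation. The saddle point has a single imaginary frequency of 184i cm-1. I take the forming bonds one at a time. The optimised structure has a C2-O4 distance of 1.84 Å at the transition state. The forecast of 1.70 Å for C2-O4 is 0.14 Å shorter than the calculated value and counts as a hit.

Then the other forming bond. Here the computed geometry has an O9-C7 distance of 2.27 Å. The forecast of 2.25 Å for O9-C7 is 0.02 Å shorter than the calculated value and counts as a hit. The path closes with a C2-O4 distance of 1.38 Å at the product end of the path and an O9-C7 distance of 1.44 Å.

I need a measure for the next question, and I fix it now: by bond order is meant the Wiberg bond order in the IAO basis, by charge the IAO charge, at B3LYP-D3(BJ)/def2-SVP. The saddle point carries C2-O4 with a bond order of 0.38 at the transition state and O9-C7 with a bond order of 0.12. C2-O4 has covered 38% of the way to its product bond order. O9-C7 has covered 13% of the way to its product bond order. The two forming bonds have made 26% of their change in bond order on average. The blind forecast that the transition state would be central does not hold: the saddle point is early.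

I stay at this point of the path and look at the neighbouring bonds. Along the chain of partner A I read C6-C5 with a bond order of 1.27 at the transition state, C5-C2 with a bond order of 1.37 and O9-C6 with a bond order of 1.62. Partner B keeps C7-O4 with a bond order of 1.63.

Next I follow the charge. Partner B has given up 0.22 e of charge at the transition state, and partner A has taken up 0.22 e of charge at the transition state. Which frontier pair has the narrower gap? The gap from the HOMO of partner A to the LUMO of partner B at B3LYP-D3(BJ)/def2-SVP, 7.2 eV, is larger than the gap from the HOMO of partner B to the LUMO of partner A at B3LYP-D3(BJ)/def2-SVP, 4.5 eV.

Energies are the last question. Energies are given in free energy (low modes after Grimme, 1 atm) at ωB97M-V/def2-TZVP//B3LYP-D3(BJ)/def2-SVP in the gas phase, unless something else is named, and a barrier is counted from the separated molecules. I take the cost of the shape change next. The electronic distortion energy of partner A at B3LYP-D3(BJ)/def2-SVP in the gas phase, 17.9 kcal/mol, is larger than that of partner B, 2.9 kcal/mol. The two partners then meet with an electronic interaction energy of -25.5 kcal/mol between the two distorted partners at the transition state at B3LYP-D3(BJ)/def2-SVP in the gas phase. Over the whole step the calculation has a reaction energy of -9.3 kcal/mol in free energy (low modes after Grimme, 1 atm) between the separate, relaxed molecules of the two sides at ωB97M-V/def2-TZVP//B3LYP-D3(BJ)/def2-SVP in the gas phase. Now the height of the pass, which I have kept for the end. The step has a barrier of 16.3 kcal/mol in free energy (low modes after Grimme, 1 atm) above the separated molecules at ωB97M-V/def2-TZVP//B3LYP-D3(BJ)/def2-SVP in the gas phase. The blind forecast of 21.0 kcal/mol for the barrier in free energy (low modes after Grimme, 1 atm) above the separated molecules at ωB97M-V/def2-TZVP//B3LYP-D3(BJ)/def2-SVP in the gas phase lies 4.7 kcal/mol over the calculated value.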